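`C[C:4]#[N+:3][S-:2].C/[CH:1]=[N:5]/c1ccc(Cl)cc1>>C[C:4]1=[N:3][S:2][C@H:1](C)[N:5]1c1ccc(Cl)cc1`

`[CH:4]#[N+:3][S-:2].C/[CH:1]=[N:5]/c1ccc(Cl)cc1>>C[C@@H:1]1[S:2][N:3]=[CH:4][N:5]1c1ccc(Cl)cc1`

The pair shown is made of two reactions of a single class: each time, from left to right as drawn, a 1,3-dipolar cycloaddition of a nitrile sulfide to an imine.

The one change between the two reactions stands on C4: the methyl member carries a methyl group there, the hydrogen member a hydrogen atom. On the left-hand side of each reaction stand two molecules. One is the nitrile sulfide, a chain of C4, N3 and S2 with a triple bond C4-N3, a formal positive charge on N3 and a formal negative charge on S2. The other is the imine, with a double bond N5-C1, a methyl group on C1 and a para-chlorophenyl group on N5. The right-hand side of each reaction is one molecule built on a five-membered ring. This ring runs C4, N3, S2, C1, N5 and back to C4, and the formal charges are gone. Two bonds form, C4-N5 and S2-C1, and none of the drawn connections between atoms is lost. C4-N3 is a double bond on the right-hand side, and N5-C1 drops to a single bond. The methyl group of the methyl member and the hydrogen atom of the hydrogen member sit on C4 on both sides: on the left at the end of the nitrile sulfide, on the right on the ring carbon between N3 and N5, directly on an atom whose bonds change.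

The same structures, those optimised at B3LYP-D3(BJ)/def2-SVP, are used at both levels; a difference of 1.0 kcal/mol or less is too close to call; above that, the lower reaction energy is the more negative or less positive one; the four reaction energies are electronic energies, computed for the gas phase; both reaction energies are defined alike: the difference between the separate, relaxed molecules of the two sides, with the left-hand side subtracted. For the reaction energy at B3LYP/def2-SVP the calculation returns -28.8 kcal/mol for the methyl member and -35.9 kcal/mol for the hydrogen member; the two differ by 7.1 kcal/mol, with the hydrogen member the lower. At B3LYP-D3(BJ)/def2-SVP the reaction energy of the methyl member is -39.0 kcal/mol and that of the hydrogen member -44.0 kcal/mol; the difference comes to 5.0 kcal/mol, and the lower value belongs to the hydrogen member. Subtracting the methyl member's reaction energy from the hydrogen member's gives the energy of a formal exchange: the hydrogen member's reaction forwards, the methyl member's backwards. The methyl member's reaction energy shifts by -10.2 kcal/mol between B3LYP/def2-SVP and B3LYP-D3(BJ)/def2-SVP; the hydrogen member's shifts by -8.1 kcal/mol; with its sign, the difference is -7.1 kcal/mol before and -5.0 kcal/mol after the change, 2.1 kcal/mol apart. From 58 reactions of this class 71 pairs were formed and counted: the median shift of a reaction energy is 9.8 kcal/mol in size, the median change of a difference 1.6 kcal/mol; eight in ten differences change by 2.1 kcal/mol or less; a lower member is named at B3LYP/def2-SVP in 50 pairs; at B3LYP-D3(BJ)/def2-SVP that member stays lower in 41, gives way in 2, and the call is too close in 7; this pair is one of the pairs counted for the class. For a pair of the class that was not counted, no correction is applied: the difference at B3LYP/def2-SVP is taken over at B3LYP-D3(BJ)/def2-SVP, and eight times out of ten that misses by 2.1 kcal/mol or less; the ranking is kept in 41 of 50 ranked pairs; a difference changes by 1.6 kcal/mol in the median, a reaction energy on its own shifts by 9.8 kcal/mol: at least twice as much; the 2.1 kcal/mol reflects how the differences scatter, not how accurate either level is. In this pair the difference changes by 2.1 kcal/mol, within the rule's 2.1 kcal/mol; the ranking is the same both times: the hydrogen member lies lower at B3LYP/def2-SVP and at B3LYP-D3(BJ)/def2-SVP.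

How often such an estimate holds was counted on some computed cases of the class; for further cases it may hold less often.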